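The question is how high the barrier of the step `C=C/[CH:4]=[N+:1](/C)[CH2-:3].CCO[C:6]#[CH:7]>>C=C[C@H:4]1[N:1](C)[CH2:3][C:6](OCC)=[CH:7]1` stands and what its transition state looks like.

The forecaster could see the structures and the bonds that change, and it could see no computed number. As drawn, from left to right, this step is a 1,3-dipolar cycloaddition of an azomethine ylide to an alkyne. Partner A is `C=C/[CH:4]=[N+:1](\[CH2-:3])C`, which bears N1, C3 and C4, and partner B is `[CH:7]#[C:6]OCC`, which bears C6 and C7. In partner A, C3 is a methylene end, C4 carries the vinyl group and N1 carries a methyl group. In partner B, C6 carries the ethoxy group and C7 carries a hydrogen. Two bonds form, C3-C6 and C4-C7, so a five-membered ring closes through N1.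

The forecaster reasoned that C3 would be the freer and more available end because it carries no substituent. It expected the vinyl group on C4 and the diffuse density on C7 to hold the C4-C7 contact back. It pictured a transition state with C3-C6 clearly shorter than C4-C7. On the barrier, the forecaster reasoned that partner A would be reactive enough to add to partner B even with an imperfect electronic match. It thought the vinyl conjugation on C4 would lower the energy of partner A a little, and it expected the electron-rich alkyne to be a less than ideal partner. The forecaster concluded that these two points should add somewhat to the barrier. The forecaster reasoned that forming two sigma bonds at the cost of one alkyne pi bond and the charge separation of the ylide would make the step strongly exothermic. It concluded that the transition state should resemble the reactants and lie early on the path.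

In the calculation, the path has a single stage. The optimised saddle point has C3-C6 measuring 2.31 Å at the transition state. The forecast of 2.25 Å for C3-C6 turned out 0.06 Å too short, which counts as a hit. The second new bond shows C4-C7 measuring 2.78 Å. The forecast of 2.55 Å for C4-C7 turned out 0.23 Å too short. In the product these bonds come to C3-C6 measuring 1.50 Å at the product end of the path and C4-C7 measuring 1.51 Å.

How far have the bonds come? For this question, the charges are IAO charges and the bond orders are of Wiberg's kind, in the IAO basis, at B3LYP-D3(BJ)/def2-SVP. The saddle point carries a C3-C6 bond order of 0.23 at the transition state and a C4-C7 bond order of 0.14, beside a C7-C6 bond order of 2.53. Around N1 the structure has a C4-N1 bond order of 1.31 and an N1-C3 bond order of 1.33. C3-C6 has covered 22% of the way to its product bond order, and C4-C7 has covered 13% of the way to its product bond order. On average the two forming bonds stand at 17% of their change in bond order, with a synchronicity of 0.73 at the transition state. The blind forecast that the transition state would be early holds: this is an early transition state.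

Between the partners, partner A has given up 0.14 e of charge at the transition state, and partner B has taken up 0.14 e of charge at the transition state. On the frontier orbitals, the gap from the HOMO of partner A to the LUMO of partner B at B3LYP-D3(BJ)/def2-SVP, 5.6 eV, and the gap from the HOMO of partner B to the LUMO of partner A at B3LYP-D3(BJ)/def2-SVP, 5.6 eV, are about the same.

The energies remain. Unless something else is named, barriers are counted from the separated molecules and given in electronic energy, in the gas phase, at ωB97M-V/def2-TZVP//B3LYP-D3(BJ)/def2-SVP. For the whole step the calculation gives a reaction energy that comes to -92.9 kcal/mol between the separate, relaxed molecules of the two sides, in electronic energy at ωB97M-V/def2-TZVP//B3LYP-D3(BJ)/def2-SVP in the gas phase. On the way to the saddle point, the electronic distortion energy of partner B at B3LYP-D3(BJ)/def2-SVP in the gas phase, 6.9 kcal/mol, is larger than that of partner A, 4.0 kcal/mol. Against this distortion stands an electronic interaction energy of -11.8 kcal/mol between the two distorted partners at the transition state at B3LYP-D3(BJ)/def2-SVP in the gas phase. The computed profile has a barrier of 5.1 kcal/mol above the complex of the two partners, in electronic energy at ωB97M-V/def2-TZVP//B3LYP-D3(BJ)/def2-SVP in the gas phase. The step as a whole has a barrier of 1.1 kcal/mol above the separated molecules, in electronic energy at ωB97M-V/def2-TZVP//B3LYP-D3(BJ)/def2-SVP in the gas phase. The blind forecast of 9.0 kcal/mol for the barrier in electronic energy above the separated molecules at ωB97M-V/def2-TZVP//B3LYP-D3(BJ)/def2-SVP in the gas phase turned out 7.9 kcal/mol too high.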